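`Cl[C:1]#[N+:2][O-:7].O=C1CCC[CH:9]=[C:3]1F>>O=C1CCC[C@H:9]2[O:7][N:2]=[C:1](Cl)[C@@:3]12F`

`Cl[C:1]#[N+:2][O-:7].C[C:3]1=[CH:9]CCCC1=O>>C[C@:3]12C(=O)CCC[C@H:9]1[O:7][N:2]=[C:1]2Cl`

As drawn, from left to right, either reaction is a 1,3-dipolar cycloaddition of a nitrile oxide to an alkene.

One group separates the two structures: C3 of the ketone carries a fluoro group in the fluoro member and a methyl group in the methyl member. The ketone in each member is a six-membered carbon ring in which C3 stands directly beside the carbonyl carbon and is doubly bonded to C9, while C9 bears one hydrogen and connects through three methylene groups back to the carbonyl carbon. The partner, the same in both members, is a chain of four atoms: chlorine on C1, C1 triply bonded to N2, and N2 bonded to O7, with a positive formal charge on N2 and a negative one on O7. In both members two bonds form, C1-C3 and O7-C9, and no bond breaks outright. C3-C9 drops to a single bond, and C1-N2 becomes a double bond. The changed group sits on C3, an atom that gains a bond. Each product is a fused bicycle: a five-membered ring of C1, N2, O7, C9 and C3 shares the C3-C9 bond with the six-membered carbon ring, the ketone stays intact, chlorine remains on C1, and C3 holds the fluoro or methyl group beside its three carbon neighbours.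

Either member's barrier starts from the separated molecules; all barriers here come from one level, B3LYP-D3(BJ)/def2-SVP, in the gas phase; each structure is optimised at B3LYP-D3(BJ)/def2-SVP, and the harmonic frequencies are computed on it at the same level; at 1.0 kcal/mol or less a gap counts as too close to call; for the free energies every molecule counts as an ideal gas at 1 atm and 298.15 K; two freely moving molecules have become one body at the saddle point, which trades translation and rotation for vibration, and the free energy counts this trade where the electronic energy does not.

In electronic energy one finds a barrier of 4.3 kcal/mol for the fluoro member and of 2.7 kcal/mol for the methyl member; the methyl member's is the lower by 1.6 kcal/mol.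

The barriers in free energy are 18.7 kcal/mol for the fluoro member and 17.2 kcal/mol for the methyl member; the methyl member's is the lower by 1.5 kcal/mol.

The barriers move by +14.4 kcal/mol for the fluoro member and by +14.5 kcal/mol for the methyl member between electronic energy and free energy; the methyl member's barrier less the fluoro member's makes a gap of -1.6 kcal/mol before the change and of -1.5 kcal/mol after, a move of 0.1 kcal/mol.

With 781 pairs of 884 reactions of this class counted, the same change of the kind of energy moves a barrier by 13.0 kcal/mol in the median and a pair's gap by 0.4 kcal/mol, sizes without sign; eight of ten gaps move by 0.8 kcal/mol or less; 445 of the pairs have a gap that is called in electronic energy: in free energy the order is kept in 367 of these, turned round in none and too close to call in 78; the count holds this pair too.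

As for a further pair of this class, the gap in electronic energy stands for the gap in free energy, give or take 0.8 kcal/mol in eight cases of ten; a barrier by itself moves by 13.0 kcal/mol in the median, at least twice as far as a gap (0.4 kcal/mol); how true the harmonic treatment is lies outside these numbers.

Worked on this pair: a move of 0.1 kcal/mol, within the 0.8 kcal/mol that eight of ten keep; the pair's order holds: the methyl member has the lower barrier in electronic energy and in free energy.

How often such an estimate holds was counted on some computed cases of the class; for further cases it may hold less often.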